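`[CH:7]#[N+:8][S-:5].CC(C)[C:2]1=[CH:9]CCC1>>CC(C)[C@@:2]12CCC[C@@H:9]1[CH:7]=[N:8][S:5]2`

`[CH:7]#[N+:8][S-:5].c1ccc([C:2]2=[CH:9]CCC2)nc1>>c1ccc([C@@:2]23CCC[C@@H:9]2[CH:7]=[N:8][S:5]3)nc1`

The two reactions shown share their class: either one, taken from left to right as drawn, is a 1,3-dipolar cycloaddition of a nitrile sulfide to an alkene.

The single change between the two reactions is the group on C2: the isopropyl member carries an isopropyl group there, and the 2-pyridyl member carries a 2-pyridyl group, bonded through the ring carbon next to the pyridine nitrogen. The left-hand side of each reaction holds two molecules. One is the same nitrile sulfide in both members, with a hydrogen on C7, a triple bond C7-N8, and N8 bonded to S5, and with a positive formal charge on N8 and a negative one on S5. The other is a cyclopentene with the double bond C9-C2. The right-hand side of each reaction holds one molecule, with a new five-membered ring fused to the carbocycle. That new ring runs through S5, N8, C7, C9 and C2. Two bonds form, C7-C9 and S5-C2. C9-C2 drops to a single bond, C7-N8 is drawn double, and the formal charges are gone. The changed group sits directly on C2, an atom whose bonds change, on both sides. On the left-hand side C2 is one end of the double bond. On the right-hand side its neighbours are S5, C9, a ring methylene carbon and that group.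

The structures of reactants and products were optimised once, in the gas phase, and both media use them; a difference of 1.0 kcal/mol or less is too close to call; above that, the lower reaction energy is the more negative or less positive one; neither the kind of energy nor the level changes: each number is an electronic reaction energy at B3LYP-D3(BJ)/def2-SVP; for both members the reaction energy is taken between the separate, relaxed molecules of the two sides, right-hand side less left-hand side.

In the gas phase the reaction energy of the isopropyl member is -47.6 kcal/mol and that of the 2-pyridyl member -45.1 kcal/mol: the isopropyl member is lower in reaction energy by 2.5 kcal/mol.

For the reaction energy in a conductor-like polarizable continuum model of acetonitrile the calculation returns -46.3 kcal/mol for the isopropyl member and -42.9 kcal/mol for the 2-pyridyl member; the difference comes to 3.4 kcal/mol, and the lower value belongs to the isopropyl member.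

The 2-pyridyl member's reaction energy less the isopropyl member's equals the energy of an exchange on paper, in which the 2-pyridyl member's reaction runs forwards and the isopropyl member's backwards.

On going from the gas phase to the conductor-like model of acetonitrile the reaction energy of the isopropyl member shifts by +1.3 kcal/mol, the one of the 2-pyridyl member by +2.2 kcal/mol: the difference goes from +2.5 kcal/mol to +3.4 kcal/mol, a change of 0.9 kcal/mol.

For 1,131 pairs from 621 reactions of the class, a pair's difference changes by a median of 0.8 kcal/mol, against 2.7 kcal/mol for a reaction energy alone, both as sizes; in eight pairs out of ten the change is 1.6 kcal/mol or less; a lower member is named in the gas phase in 879 pairs; in the conductor-like model of acetonitrile that member stays lower in 811, gives way in 2, and the call is too close in 66; this pair was itself counted.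

For a pair of the class that was not counted, take the difference as it stands in the gas phase and use that value in the conductor-like model of acetonitrile: eight pairs out of ten stay within 1.6 kcal/mol; of the 879 ranked pairs the ranking survives in 811; single reaction energies are shifted at least twice as much, 2.7 kcal/mol against 0.8 kcal/mol in the median; whether the continuum model is right in itself, these counts do not say.

Carried over unchanged, this pair's difference would be off by 0.9 kcal/mol, within the 1.6 kcal/mol allowed; the ranking is the same both times: the isopropyl member lies lower in the gas phase and in the conductor-like model of acetonitrile.

How often such an estimate holds was counted on some computed cases of the class; for further cases it may hold less often.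

On the same geometries the more reliable ωB97M-V/def2-TZVP gives gas-phase reaction energies of -53.9 kcal/mol for the isopropyl member and -52.3 kcal/mol for the 2-pyridyl member.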